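In the reaction `COC(OC)/[CH:2]=[CH:6]/[CH2:8][S@:5](C)=[O:3]>>COC(OC)[C@@H:2]([CH:6]=[CH2:8])[O:3][S:5]C`, the alkene carbon C2 of the reactant carries a hydrogen and a dimethyl acetal carbon, its partner C6 carries a hydrogen and the methylene carbon C8, and C8 is bonded to S5, a stereogenic sulfur that also bears a methyl group and the oxygen O3. The step drawn here, read from left to right, is a [2,3]-sigmatropic rearrangement of an allylic sulfoxide or selenoxide (the Mislow-Evans type). The C2-C6 double bond of the reactant is drawn trans, with the acetal carbon and C8 on opposite sides. The product is a sulfenate ester in which O3 stands between S5 and C2. C2 is a stereocentre there, bearing a hydrogen, the acetal carbon, O3 and a vinyl group made up of C6 and C8. In the product S5 is two-coordinate, bonded to O3 and the methyl group. C2-O3 forms and C8-S5 breaks in the same step. C2-C6 drops to a single bond, C6-C8 rises to a double bond, and S5-O3 drops to a single bond. At the saddle point the reacting atoms form a ring of five atoms: C2, C6, C8, S5 and O3. Each barrier stands above the reactant at its lowest located minimum; one level serves throughout, B3LYP-D3(BJ)/def2-SVP, and the energies are electronic; every structure stays as optimised in the gas phase; a solvent model changes the energy alone. For this step a barrier of 13.5 kcal/mol in the gas phase stands beside one of 16.5 kcal/mol in a conductor-like polarizable continuum model of acetonitrile, and the shift is +3.0 kcal/mol. With 157 steps of this class counted, the shifts centre on a median of +2.8 kcal/mol, with eight of ten inside +1.9 kcal/mol to +3.4 kcal/mol; this step belongs to those counted and lies within that span. Turning to a further step of this class, the class's rule gives that step's barrier in the conductor-like model of acetonitrile as the one in the gas phase plus 2.8 kcal/mol, plus or minus 0.9 kcal/mol, the span's greatest distance from the median; the margin takes up the spread of the shift: how near a continuum model comes to a real solvent is another matter. Worked through for this step, 13.5 kcal/mol plus 2.8 kcal/mol equals 16.3 kcal/mol; the barrier computed in the conductor-like model of acetonitrile is 16.5 kcal/mol, and that leaves 0.2 kcal/mol, inside the margin; without the 2.8 kcal/mol of the rule the gap is 3.0 kcal/mol. On the same geometries the more reliable ωB97M-V/def2-TZVP gives this step a gas-phase barrier of 26.0 kcal/mol.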